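How high is the barrier in this step? I look at the drawing before anything else.

`[CoH:3]<-1(<-[P:6](C)(C)C)(<-[C-]#[O+])(<-[C-:2]#[O+])<-[CH2:4]=[CH:1]1CO[C@]1(C(F)(F)F)OC(=O)Nc2ccc(Cl)cc12>>[Co:3](<-[C-:2]#[O+])([C@@H:1]([CH3:4])CO[C@@]1(OC(=O)Nc2c1cc(Cl)cc2)C(F)(F)F)(<-[C-]#[O+])<-[P:6](C)(C)C`

The change drawn is an insertion of an alkene into a cobalt-hydrogen bond that gives the branched alkyl. An arrow shows a ligand atom that lends electrons to the metal, and arrows from neighbouring carbons stand together for one side-on hold. I take stock of what sits on the metal. At the start Co3 carries trimethylphosphine and two carbon monoxide ligands. H3 sits on Co3 as a hydride, and C1 and C4 form the alkene, with C4 as its terminal carbon. C1 carries an ether side chain that ends in a cyclic carbamate fused to a chlorobenzene ring. A trifluoromethyl group sits on the carbamate ring, on the carbon joined to the ether oxygen. H3 is the atom I follow. At the start the alkene is already lined up with the bond from Co3 to H3. C4-H3 forms, and Co3-H3 and Co3-C4 pass into an agostic contact. On Co3, P6 starts opposite H3, and at the end it still stands opposite H3. The complex was taken as a singlet throughout. Both energies and geometries were produced by a neural network potential named OrbMol v2; OrbMol v2 aims to copy ωB97M-V/def2-TZVPD, and a small network trained at this level on like steps corrected geometries and energies alike. One arrangement of the ligands was computed.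

The forecaster saw the drawing, the kind of step, the method and a note on the starting form, and no number. The forecaster judged that little reorganisation was needed, and it reasoned that first-row hydrides migrate easily, with the strongly donating phosphine opposite H3 loosening that bond. It reasoned that the carbonyls drew away back-donation, leaving the alkene held only moderately and ready to slip towards the hydrogen, and it expected a low barrier. It expected the hydrogen to go to the terminal carbon C4, leaving the metal on C1, whose branch added some crowding without a severe penalty. It weighed the open site of the product and the lost side-on hold against the new carbon-hydrogen bond and the metal-carbon sigma bond. It also reasoned that a carbon-hydrogen contact from the new methyl group or the ether oxygen could partly refill the open site, and it judged the balance nearly even, with a slight downhill tilt. For the saddle point it expected an agostic-type arrangement, with H3 still near the metal, the metal-hydrogen bond stretched only modestly and C4-H3 still long.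

Now the calculation. The measure is gas-phase electronic energy, from the starting minimum. I read an activation barrier of 1.6 kcal/mol. The path started from a single initial conformer. I also read a barrier of 4.6 kcal/mol for the way back. Where does the step end? The end lies 3.0 kcal/mol below the start. I set the forecast beside these figures. On the barrier the forecaster named 8.0 kcal/mol, which is 6.4 kcal/mol too high. The guess for the end minus the start, -2.0 kcal/mol, proved 1.0 kcal/mol too high.

How far has H3 travelled at the top of the barrier? C4-H3 runs from 1.66 Å at the top of the barrier to 1.21 Å in the final form. The guess for C4-H3 in the transition structure, 1.68 Å, lay 0.02 Å too long. Does Co3 still hold H3 there? Co3-H3 stands at 1.49 Å at the top of the barrier, against 1.47 Å in the starting form and 1.65 Å in the final form. On Co3-H3 in the transition structure the forecaster gave 1.54 Å, which is 0.05 Å too long. The angle Co3-H3-C4 is 84° at the top of the barrier. Does Co3 let go of C4? At the top of the barrier Co3-C4 reads 2.11 Å; it is 2.15 Å in the starting form and 2.14 Å in the final form. At the end H3 and C4 are held by Co3 in an agostic contact, which the drawing does not show.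

The alkene carbons come next. C1-C4 passes from 1.37 Å in the starting form to 1.40 Å at the top of the barrier and to 1.48 Å in the final form. Co3-C1 is 2.08 Å at the top of the barrier and 1.97 Å in the final form. Then I check the ligands that stay on the metal. Co3-C2 is 1.75 Å in the starting form, 1.78 Å at the top of the barrier and 1.81 Å in the final form. In the starting form Co3-P6 is 2.19 Å, at the top of the barrier 2.19 Å, in the final form 2.14 Å.

Before I stop, I note what stands beside these figures. One barrier of the step, forward or back, lies near the error of the method. The electronic energies include no zero-point energy, and a hydrogen moves in this step. No other reactive group of the molecule was tried. Which carbon ends on cobalt was set by the drawing and not found by the calculation.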